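The question is what barrier and what transition state belong to the step `C[C:2](=[O:1])/[CH:9]=[C:6](/C1OCCO1)[CH3:7]>>C/[C:2]([OH:1])=[CH:9]/[C:6](C1OCCO1)=[CH2:7]`, and how a forecast from the structures alone compares with the calculation.

The forecaster pictured H7 travelling from the methyl carbon C7 to the carbonyl oxygen O1, which is linked to C7 through C2, C9 and C6. As drawn, from left to right, this step is a [1,5] sigmatropic shift of hydrogen from a methyl group, cis to the carbonyl group, to the oxygen of an enone or enal, giving a dienol. In the reactant, C2 carries a methyl group and the carbonyl oxygen O1, and it is joined to C9, which bears one hydrogen. C9 is joined by a double bond to C6, and C6 carries the methyl carbon C7 and an acetal carbon of the dioxolane ring. That ring has five atoms, two of them oxygen, and stays as drawn on both sides of the arrow. The bond H7-O1 forms and the bond H7-C7 breaks. C7-C6 rises to a double bond, C9-C2 rises to a double bond, C6-C9 drops to a single bond and C2-O1 drops to a single bond. O1 becomes a hydroxyl oxygen on C2, and C7 becomes a terminal methylene carbon.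

The forecaster assumed that the core of the step would be that of a plain enone going over to a dienol. It reasoned that the hydrogen would have to pass between two atoms while the pi framework was partly disrupted. The forecaster concluded that this disruption would be what the barrier had to pay for. The forecaster argued that the dienol would be less stable than the conjugated ketone because a carbon-oxygen double bond would be traded for a weaker carbon-carbon double bond. It reasoned that the step would therefore be uphill and that this would push the transition state toward the product side. The breaking bond to hydrogen should be strongly stretched there, and the forming bond should already be fairly short. The forecaster concluded that the transition state would be late.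

Turning to the energies, unless something else is named, an energy here is an electronic energy at ωB97M-V/def2-TZVP on geometries from B3LYP-D3(BJ)/def2-SVP in the gas phase and a barrier is counted from the reactant at its lowest located minimum. The calculation gives a barrier that comes to 31.3 kcal/mol above the reactant at its lowest located minimum, in electronic energy at ωB97M-V/def2-TZVP//B3LYP-D3(BJ)/def2-SVP in the gas phase. The blind forecast of 40.0 kcal/mol for the barrier in electronic energy above the reactant at its lowest located minimum at ωB97M-V/def2-TZVP//B3LYP-D3(BJ)/def2-SVP in the gas phase turned out 8.7 kcal/mol too high. For the whole step the computed figure is a reaction energy of 7.7 kcal/mol between the reactant and the product, each at its lowest located minimum, in electronic energy at ωB97M-V/def2-TZVP//B3LYP-D3(BJ)/def2-SVP in the gas phase.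

Now the two bonds to hydrogen. The hydroxyl group of the dienol has an H7-O1 distance of 0.97 Å at the product end of the path, and the saddle point has an H7-O1 distance of 1.25 Å at the transition state. The forecast of 1.25 Å for H7-O1 turned out exactly right, which counts as a hit. In the methyl group of the reactant the optimised structure has an H7-C7 distance of 1.10 Å at the reactant end of the path, and at the saddle point stands an H7-C7 distance of 1.39 Å at the transition state. On this distance, the forecast of 1.40 Å for H7-C7 turned out 0.01 Å too long, which counts as a hit.

The saddle point has a single imaginary frequency of 1771i cm-1. H7-O1 makes up 54% of the stretching of the two forming and breaking bonds in the imaginary mode, and H7-C7 makes up 46% of the stretching of the two forming and breaking bonds in the imaginary mode. The path runs in one stage.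

For the electronic side of the saddle point, the charges are IAO charges and the bond orders are of Wiberg's kind, in the IAO basis, at B3LYP-D3(BJ)/def2-SVP. The migrating atom appears as H7 with a charge of 0.15 e at the reactant end of the path and as H7 with a charge of 0.27 e at the transition state. At the carbon end stands C7 with a charge of -0.41 e at the reactant end of the path, then C7 with a charge of -0.46 e at the transition state. At the oxygen end stands O1 with a charge of -0.42 e at the reactant end of the path, then O1 with a charge of -0.43 e at the transition state.

The bonds to the moving atom show H7-O1 with a bond order of 0.42 and H7-C7 with a bond order of 0.43. The carbon chain shows C7-C6 with a bond order of 1.37, C9-C2 with a bond order of 1.35 and C6-C9 with a bond order of 1.40. The remaining bond stands at C2-O1 with a bond order of 1.41. H7-O1 has covered 51% of the way to its product bond order, and H7-C7 has covered 55% of the way to its product bond order. H7-C7 and H7-O1 are about equally far along at the transition state. On average the two forming and breaking bonds stand at 53% of their change in bond order at the transition state. As for the place of the saddle point on the path, the blind forecast that the transition state would be late does not hold: the saddle point is central.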